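`Clc1ccccc1/[CH:5]=[CH:1]\[CH2:3][O:7][C:2]#[N:4]>>Clc1ccccc1[C@H:5]([N:4]=[C:2]=[O:7])[CH:1]=[CH2:3]`

`CC(C)O/[CH:5]=[CH:1]\[CH2:3][O:7][C:2]#[N:4]>>CC(C)O[C@@H:5]([CH:1]=[CH2:3])[N:4]=[C:2]=[O:7]`

Read from left to right, both reactions drawn here are of one class: each is a [3,3]-sigmatropic rearrangement of an allylic cyanate or thiocyanate to an isocyanate or isothiocyanate.

One change between the two: C5 carries a 2-chlorophenyl ring in the 2-chlorophenyl member and an isopropoxy group in the isopropoxy member. Apart from that group, the two reactants are drawn alike. Each is an open chain: a cyano group, C2 triple-bonded to N4, sits on O7; O7 is bonded to the methylene carbon C3; C3 is bonded to C1; and C1 is double-bonded to C5. The bond changes are the same in both members: N4-C5 forms and O7-C3 breaks. The reacting atoms N4, C2, O7, C3, C1 and C5 form a ring of six atoms at the transition state. Around that ring, C1-C5 drops to a single bond, C3-C1 rises to a double bond, N4-C2 drops to a double bond, and C2-O7 rises to a double bond. The varied group sits directly on a reacting atom: C5, the carbon that takes the new bond to N4. In the 2-chlorophenyl member it is attached through a ring carbon, with chlorine on the neighbouring ring carbon; in the isopropoxy member it is attached through its own oxygen. Each product is an isocyanate: N4 is double-bonded to C2, and C2 to O7. N4 is bonded to C5, which also holds the varied group, one hydrogen and C1, and the chain now ends in the double bond between C1 and C3.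

No structure is optimised anew in the solvent model: the geometries are the gas-phase ones; electronic energy and the level B3LYP-D3(BJ)/def2-SVP hold for every barrier here; for either member a barrier is the height above the reactant at its lowest located minimum; no lower barrier is named where the two lie within 1.0 kcal/mol.

For the 2-chlorophenyl member the barrier in the gas phase is 17.8 kcal/mol, for the isopropoxy member it is 9.3 kcal/mol: the isopropoxy member has the lower one, by 8.5 kcal/mol.

In a conductor-like polarizable continuum model of toluene one finds a barrier of 17.2 kcal/mol for the 2-chlorophenyl member and of 7.5 kcal/mol for the isopropoxy member; the isopropoxy member's is the lower by 9.7 kcal/mol.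

The 2-chlorophenyl member's barrier moves by -0.6 kcal/mol from the gas phase to the conductor-like model of toluene, the isopropoxy member's by -1.8 kcal/mol; with its sign, as the isopropoxy member's barrier less the 2-chlorophenyl member's, the gap reads -8.5 kcal/mol and then -9.7 kcal/mol: a move of 1.2 kcal/mol.

With 206 pairs of 148 reactions of this class counted, a barrier's move has a median size of 0.6 kcal/mol, a gap's move one of 0.4 kcal/mol, and eight of ten gaps move by no more than 1.1 kcal/mol; the order that is called in the gas phase, in 141 pairs, stands in the conductor-like model of toluene in 137, is turned round in none and is too close to call in 4; this pair is among those counted.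

For a further pair of this class, carry the gap over from the gas phase to the conductor-like model of toluene unchanged and allow 1.1 kcal/mol, which covers eight cases of ten; against a gap's 0.4 kcal/mol, a barrier's own median move is 0.6 kcal/mol: more, but not twice as much; none of these numbers says how accurate the continuum model is.

This pair's own move of the gap, 1.2 kcal/mol, lies beyond the 1.1 kcal/mol of eight in ten; the order of the two holds, with the isopropoxy member the lower in the gas phase as in the conductor-like model of toluene.

How often such an estimate holds was counted on some computed cases of the class; for further cases it may hold less often.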